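Notes to self on a two-hydrogen transfer with loss of ammonia. On seeing the structures, the forecaster thought of one cyclic group transfer, with a hydrogen handed over as a hydride and a proton going the same way to help the leaving group.

What the drawings show, read directly. The reactants are `[H]/N=[C:6](/C)[NH2:3]` and `O=[CH:8][NH2:7]`. The products are `[H]/N=[CH:6]/C`, `O=[C:8]=[NH:7]` and `[NH3:3]`. H8 sits on C8 in the reactant and on C6 in the product: C8-H8 breaks and C6-H8 forms. H7 sits on N7 in the reactant and on N3 in the product: N7-H7 breaks and N3-H7 forms. The amino nitrogen N3 is gone from C6 in the product: C6-N3 breaks. The reacting atoms C6, N3, H7, N7, C8 and H8 make a ring of six at the saddle point.

Now the forecaster's chain of thought. The forecaster reasoned that C8 should be a poor hydride donor. It reasoned that taking H8 off C8 would also require the amide nitrogen to give up its proton, which it expected to cost a good deal of energy. The forecaster judged C6 to be only weakly electrophilic. It thought that the amino group on C6 would be a bad leaving group until H7 had largely arrived on N3. The forecaster concluded that both partners would need a lot of bond reorganisation before any stabilisation came back. From that it expected a late transition state and a high barrier. For the geometry it expected the bond from C6 to the leaving nitrogen to be strongly stretched, and it expected the new bond from N3 to H7 to be close to its final length.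

Next, the saddle point itself, geometry before anything else. The calculation gives C6-H8 at 1.36 Å and N3-H7 at 1.06 Å and C8-H8 at 1.33 Å and N7-H7 at 1.73 Å and C6-N3 at 1.83 Å at the transition state.

For reading how much each bond has changed I need a convention: bond orders are Wiberg bond orders in the IAO basis and charges are IAO charges, at B3LYP-D3(BJ)/def2-SVP on the data set's geometries. On the proton pair the calculation gives N3-H7 with a bond order of 0.75 at the transition state and N7-H7 with a bond order of 0.16. On the hydride pair it gives C6-H8 with a bond order of 0.44 and C8-H8 with a bond order of 0.45. The leaving-group bond appears as C6-N3 with a bond order of 0.53, and the bond inside the amide partner as N7-C8 with a bond order of 1.61. As shares of the change for the proton: N3-H7 has made 79% of its change in bond order, and N7-H7 has made 82% of its change in bond order. For the hydride and the leaving group: C6-H8 has made 48% of its change in bond order, C8-H8 has made 49% of its change in bond order, and C6-N3 has made 54% of its change in bond order. Comparing proton with hydride: at the transition state, N3-H7 is further along than C6-H8, and at the transition state, N7-H7 is further along than C8-H8. Comparing proton with leaving group: at the transition state, N3-H7 is further along than C6-N3. Over the whole ring, the several forming and breaking bonds have made 62% of their change in bond order on average at the transition state. One charge worth keeping for the hydrogen between the two carbons: the calculation gives H8 with a charge of 0.05 e, next to H7 with a charge of 0.28 e.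

Now the energies, and the convention for them: what follows is electronic energy at B3LYP-D3/TZVP in the gas phase wherever nothing else is named, with each barrier counted from the separate reactants, each as the data set optimised it on its own. The energies are the RGD1 data set's own, at B3LYP-D3/TZVP; the set assigned the saddle point to this reaction with a trained classifier and reports no path followed from it at a DFT level; bond orders and charges are ours, at B3LYP-D3(BJ)/def2-SVP on the data set's geometries. For the climb the calculation gives a barrier of 64.1 kcal/mol in electronic energy at B3LYP-D3/TZVP in the gas phase (above the separate reactants, each as the data set optimised it on its own). Between the two sides it gives a reaction energy of 18.9 kcal/mol in electronic energy at B3LYP-D3/TZVP in the gas phase (between the molecules of the two sides, each as the data set optimised it on its own). For the way back it gives a reverse barrier of 45.2 kcal/mol in electronic energy at B3LYP-D3/TZVP in the gas phase (above the separate products, each as the data set optimised it on its own).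

Verdicts, item by item. On the height: the blind forecast of 58.0 kcal/mol for the barrier in electronic energy at B3LYP-D3/TZVP in the gas phase (above the separate reactants, each as the data set optimised it on its own) came out 6.1 kcal/mol too low. On the look of the saddle point: the blind forecast that the transition state would be late holds: this is a late transition state. On the leaving-group distance: the blind forecast of 1.95 Å for C6-N3 at the transition state came out 0.12 Å too long, which counts as a hit. On the new bond to the proton: the forecast of 1.25 Å for N3-H7 came out 0.19 Å too long. A second calculation, at the more reliable ωB97M-V/def2-TZVP//B3LYP-D3(BJ)/def2-SVP and with each molecule at its lowest located minimum, gives this step a forward barrier of 73.3 kcal/mol.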